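I start at the reactant end, with the two molecules as drawn. The reaction: `C=CC[N:9]=[N+:3]=[N-:4].C/[CH:5]=[CH:8]\CO>>C=CC[N:9]1[N:3]=[N:4][C@@H:8](CO)[C@H:5]1C`. As drawn, from left to right, this step is a 1,3-dipolar cycloaddition of an azide to an alkene.

Now I read the atoms. The azide is a chain of three nitrogens: N9, N3 and N4. N3 carries the formal positive charge and N4 the formal negative charge. N9 is the end that holds the carbon chain, a methylene group leading on to a terminal carbon-carbon double bond. That terminal double bond stands unchanged on the product side, so I set it aside. The other molecule has one double bond, C5-C8. C5 bears a methyl group. C8 bears a hydroxymethyl group, and the hydroxyl stays as it is on the product side.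

On the right I find a ring of five atoms, and I walk round it. N9 is bonded to N3, N3 is double-bonded to N4, N4 is bonded to C8, C8 to C5, and C5 closes the ring at N9. So two bonds form: N9-C5 and N4-C8. C5-C8 drops to a single bond. N9-N3 drops to a single bond too. The formal charges are gone from the right side. The methyl group ends up on C5, next to N9, and the hydroxymethyl group on C8, next to N4. That fixes what I am following.

I settle the terms now. Unless something else is named, barriers are counted from the complex of the two partners and given in electronic energy, in the gas phase, at B3LYP-D3(BJ)/def2-SVP. Bond orders are Wiberg bond orders in the IAO basis and charges are IAO charges.

Now the path itself. I look at N9 with C5, and at N4 with C8. At 2% of the stretch of the path in which the bonds change, the electronic energy at B3LYP-D3(BJ)/def2-SVP in the gas phase is 11.1 kcal/mol above the complex of the two partners, with N9-C5 at 2.54 Å (bond order 0.06), N4-C8 at 2.64 Å (0.05).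

Where does the transition state lie? 42% of the stretch of the path in which the bonds change lies before the transition state.

How high does it stand? The calculation finds a barrier of 19.6 kcal/mol in electronic energy above the complex of the two partners at B3LYP-D3(BJ)/def2-SVP in the gas phase. Beside it stands a barrier of 23.1 kcal/mol in electronic energy above the complex of the two partners at ωB97M-V/def2-TZVP//B3LYP-D3(BJ)/def2-SVP in the gas phase.

How far have the two forming bonds come at the transition state? The two forming bonds have made 33% of their change in bond order at the transition state, on average: by that measure (under 40% early, over 60% late) it is early; where it lies on the way, in per cent of the stretch, is another measure. Along the path the bonds change in one stage.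

I go back to N9 with C5, and to N4 with C8. At 75% of the stretch of the path in which the bonds change, the electronic energy at B3LYP-D3(BJ)/def2-SVP in the gas phase is 7.0 kcal/mol above the complex of the two partners, with N9-C5 at 1.88 Å (bond order 0.67), N4-C8 at 1.78 Å (0.77). From the point at 75% of that stretch the energy has 29.7 kcal/mol yet to fall to the minimum at the product end of the path. The step as a whole carries a -22.7 kcal/mol reaction energy in electronic energy between the minima at the two ends of the path at B3LYP-D3(BJ)/def2-SVP in the gas phase.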